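`C[C:6](=[O:7])[C@H:4](c1ccccn1)[SiH:2](C)C>>C/[C:6]([O:7][SiH:2](C)C)=[CH:4]\c1ccccn1` and `COC(OC)[C@@H:4]([C:6](C)=[O:7])[SiH:2](C)C>>COC(OC)/[CH:4]=[C:6](\C)[O:7][SiH:2](C)C`. One class holds both reactions shown: taken from left to right as drawn, either one is a 1,3-shift of a silyl group from carbon to oxygen.

Both reactions share one frame: a methyl ketone, C6 double-bonded to O7, with C4 joined to C6 and a dimethylsilyl group joined to C4 through Si2. Each left-hand side is that ketone, a single molecule in which C4 also carries one hydrogen and the group that differs. Each right-hand side is again a single molecule, a silyl enol ether. Si2-O7 forms, a bond the left-hand side lacks. Si2-C4 breaks. C4-C6 rises to a double bond and C6-O7 drops to a single bond. The one group changed is the substituent on C4. In the 2-pyridyl member it is a pyridine ring, tied to C4 through the ring carbon next to the ring nitrogen. In the dimethoxymethyl member it is a single carbon bearing two methoxy groups and one hydrogen, tied to C4 through that carbon. On the left-hand side the group stands directly on C4, an atom whose bonds change, and shares that carbon with Si2. On the right-hand side it stands on C4 too, with C6 as the neighbour across the new double bond and Si2 on O7, three bonds from C4.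

The four numbers rest on the structures optimised at B3LYP-D3(BJ)/def2-SVP, on which the harmonic frequencies are computed at the same level; lower means more negative or less positive, and a lower member is named only where the two differ by more than 1.0 kcal/mol; for both members the reaction energy is taken between the reactant and the product, each at its lowest located minimum, right-hand side less left-hand side; neither the level nor the medium changes: each number is a reaction energy at B3LYP-D3(BJ)/def2-SVP in the gas phase; the zero-point-corrected energy of a molecule is its electronic energy together with what its harmonic vibrations hold at absolute zero. In electronic energy the 2-pyridyl member shows a reaction energy of -9.7 kcal/mol, the dimethoxymethyl member one of -4.3 kcal/mol; the difference comes to 5.4 kcal/mol, and the lower value belongs to the 2-pyridyl member. In the zero-point-corrected energy, -9.5 kcal/mol is computed as the reaction energy of the 2-pyridyl member, -4.2 kcal/mol as that of the dimethoxymethyl member; the two differ by 5.3 kcal/mol, with the 2-pyridyl member the lower. Subtracting the 2-pyridyl member's reaction energy from the dimethoxymethyl member's gives the energy of a formal exchange: the dimethoxymethyl member's reaction forwards, the 2-pyridyl member's backwards. The shifts from electronic energy to the zero-point-corrected energy are +0.2 kcal/mol (the 2-pyridyl member) and +0.1 kcal/mol (the dimethoxymethyl member); that takes the difference from +5.4 kcal/mol to +5.3 kcal/mol: a change of 0.1 kcal/mol. For this class the count runs over 196 pairs, which draw on 185 reactions: the median shift of a reaction energy is 0.2 kcal/mol in size, the median change of a difference 0.2 kcal/mol; eight in ten differences change by 0.4 kcal/mol or less; of 145 pairs with a lower member in electronic energy, that member is still the lower in the zero-point-corrected energy in 143, the other one in none, and the call is too close in 2; this pair is one of the pairs counted for the class. For a pair of the class that was not counted, the difference in electronic energy serves as the estimate in the zero-point-corrected energy, to within 0.4 kcal/mol eight times out of ten; in 143 of the 145 ranked pairs the lower member stays the same; for a single reaction energy the median shift, 0.2 kcal/mol, is not above the 0.2 kcal/mol by which a difference changes; the accuracy of the harmonic treatment is not what these counts test. This pair: a change of 0.1 kcal/mol in the difference, within the 0.4 kcal/mol that covers eight pairs in ten; and the 2-pyridyl member keeps the lower reaction energy from electronic energy to the zero-point-corrected energy.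

How often such an estimate holds was counted on some computed cases of the class; for further cases it may hold less often.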